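`CO[C@@H:7]1[C:3](=O)[CH:2]=[C:9]1C(=O)N(C)C`

A methoxy group sits on C7, a ketone oxygen on C3 and a dimethylamide group on C9 in the step `CO[C@@H:7]1[C:3](=O)[CH:2]=[C:9]1C(=O)N(C)C>>CO/[CH:7]=[C:9](/C(=O)N(C)C)[CH:2]=[C:3]=O`. The atoms C7, C3, C2 and C9 make up a four-membered ring, with C7 joined to both C3 and C9. C2 carries one hydrogen, and C2 and C9 share the ring's double bond. The step drawn here, read from left to right, is an electrocyclic ring opening of a cyclobutenone to a vinylketene.

Reading the right side of the drawing against the left, C3-C7 breaks and the ring is lost. C3-C2 rises to a double bond, which gives the open chain its ketene end. C9-C7 rises to a double bond, which places the methoxy group on an alkene carbon. C2-C9 drops to a single bond.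

The structures leave two questions open. How high does the saddle point of this step stand above the reactant? And how far does that figure differ from one level to another? The saddle point and the minima on both sides were optimised at B3LYP-D3(BJ)/def2-SVP, and each other level named below is a single point on those geometries. The level is B3LYP-D3(BJ)/def2-SVP in the gas phase and the energies are given in electronic energy, unless something else is named; a barrier is counted from the reactant at its lowest located minimum.

Two of the single-point levels share a basis set and come at the start. Here going from B3LYP-D3(BJ)/def2-SVP to B3LYP/6-31G(d)//B3LYP-D3(BJ)/def2-SVP, in electronic energy in the gas phase, moves the barrier, counted from the reactant at its lowest located minimum, by 0.3 kcal/mol, which counts as about the same. Next, going from B3LYP-D3(BJ)/def2-SVP to B3LYP-D3(BJ)/6-31G(d)//B3LYP-D3(BJ)/def2-SVP, in electronic energy in the gas phase, moves the barrier, counted from the reactant at its lowest located minimum, by 0.0 kcal/mol, which counts as about the same. A third single point differs from the geometry's own level in its basis set alone. There, going from B3LYP-D3(BJ)/def2-SVP to B3LYP-D3(BJ)/def2-TZVP//B3LYP-D3(BJ)/def2-SVP, in electronic energy in the gas phase, lowers the barrier, counted from the reactant at its lowest located minimum, by 1.3 kcal/mol. Two further levels carry other functionals. With the first of them, going from B3LYP-D3(BJ)/def2-SVP to M06-2X/def2-TZVP//B3LYP-D3(BJ)/def2-SVP, in electronic energy in the gas phase, raises the barrier, counted from the reactant at its lowest located minimum, by 2.0 kcal/mol. With the second, going from B3LYP-D3(BJ)/def2-SVP to PBE0-D3(BJ)/def2-SVP//B3LYP-D3(BJ)/def2-SVP, in electronic energy in the gas phase, raises the barrier, counted from the reactant at its lowest located minimum, by 2.7 kcal/mol.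

What, then, are the barriers themselves? In the same order of levels, with the geometry's own level at the head, the barrier in electronic energy above the reactant at its lowest located minimum in the gas phase, always with the saddle point and the minima on both sides as optimised at B3LYP-D3(BJ)/def2-SVP, comes to 32.9 kcal/mol at B3LYP-D3(BJ)/def2-SVP, 33.3 kcal/mol at B3LYP/6-31G(d), 32.9 kcal/mol at B3LYP-D3(BJ)/6-31G(d), 31.6 kcal/mol at B3LYP-D3(BJ)/def2-TZVP, 34.9 kcal/mol at M06-2X/def2-TZVP and 35.6 kcal/mol at PBE0-D3(BJ)/def2-SVP.

Now the reaction energies, which compare the two sides of the drawn step. The step as drawn comes with a -8.6 kcal/mol reaction energy in electronic energy between the separate, relaxed molecules of the two sides at B3LYP-D3(BJ)/def2-SVP in the gas phase. The two single points on the shared basis set give a -6.6 kcal/mol reaction energy in electronic energy between the separate, relaxed molecules of the two sides at B3LYP/6-31G(d)//B3LYP-D3(BJ)/def2-SVP in the gas phase and a -7.0 kcal/mol reaction energy in electronic energy between the separate, relaxed molecules of the two sides at B3LYP-D3(BJ)/6-31G(d)//B3LYP-D3(BJ)/def2-SVP in the gas phase. The third single point gives a -10.1 kcal/mol reaction energy in electronic energy between the separate, relaxed molecules of the two sides at B3LYP-D3(BJ)/def2-TZVP//B3LYP-D3(BJ)/def2-SVP in the gas phase. The two levels with other functionals close the series, with a -9.2 kcal/mol reaction energy in electronic energy between the separate, relaxed molecules of the two sides at M06-2X/def2-TZVP//B3LYP-D3(BJ)/def2-SVP in the gas phase and a -4.5 kcal/mol reaction energy in electronic energy between the separate, relaxed molecules of the two sides at PBE0-D3(BJ)/def2-SVP//B3LYP-D3(BJ)/def2-SVP in the gas phase.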